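`CS[C:2](=[S:3])[O:4][CH2:9][CH2:1]C(F)(F)F>>CS[C:2]([SH:3])=[O:4].FC(F)(F)[CH:1]=[CH2:9]`

`CS[C:2](=[S:3])[O:4][CH:9]1CC[CH2:1]1>>CS[C:2]([SH:3])=[O:4].C1C[CH:1]=[CH:9]1`

One class holds both reactions shown: taken from left to right as drawn, either one is a Chugaev elimination.

The single change between the two structures is the group on O4: a 3,3,3-trifluoropropyl chain in the 3,3,3-trifluoropropyl member, a four-membered carbon ring in the cyclobutyl member. The left-hand side of each reaction is one molecule, a xanthate ester of that group. The right-hand side is two molecules: a thioacid that is the same for both members, and an alkene built from the changed group. The right-hand side has a new bond H1-S3, and H1-C1 and C9-O4 are gone. C1-C9 rises to a double bond, O4-C2 rises to a double bond, and C2-S3 drops to a single bond. The changed group is bound to O4 through C9, and C9 and C1 both belong to it. In the 3,3,3-trifluoropropyl member, a trifluoromethyl group sits directly on C1, on both sides of the reaction. In the cyclobutyl member, two methylene carbons link C1 and C9 a second time, one next to each of them, and this ring stays closed in the product, cyclobutene.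

In the solvent model no structure is relaxed again: reactants and products stand as optimised in the gas phase; which member has the lower, that is the more negative, reaction energy is said only for differences above 1.0 kcal/mol; either member's reaction energy is a difference between the separate, relaxed molecules of the two sides: right-hand side less left-hand side; what is compared throughout is the electronic reaction energy at B3LYP-D3(BJ)/def2-SVP.

For the reaction energy in the gas phase the calculation returns 17.1 kcal/mol for the 3,3,3-trifluoropropyl member and 21.1 kcal/mol for the cyclobutyl member; the two differ by 4.0 kcal/mol, with the 3,3,3-trifluoropropyl member the lower.

In a conductor-like polarizable continuum model of toluene, 16.9 kcal/mol is computed as the reaction energy of the 3,3,3-trifluoropropyl member, 20.8 kcal/mol as that of the cyclobutyl member, so that the 3,3,3-trifluoropropyl member lies 3.9 kcal/mol lower.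

On paper, the cyclobutyl member's reaction forwards and the 3,3,3-trifluoropropyl member's backwards add up to an exchange, whose energy is the cyclobutyl member's reaction energy less the 3,3,3-trifluoropropyl member's.

On going from the gas phase to the conductor-like model of toluene the reaction energy of the 3,3,3-trifluoropropyl member shifts by -0.2 kcal/mol, the one of the cyclobutyl member by -0.3 kcal/mol; the difference was +4.0 kcal/mol and becomes +3.9 kcal/mol: a change of 0.1 kcal/mol.

From 92 reactions of this class 75 pairs were formed and counted: this change of medium shifts a reaction energy by 0.6 kcal/mol and the difference within a pair by 0.2 kcal/mol, median sizes; in eight pairs out of ten the difference changes by at most 0.5 kcal/mol; of 61 pairs with a lower member in the gas phase, that member is still the lower in the conductor-like model of toluene in 60, the other one in none, and the call is too close in 1; this pair is part of that count.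

If the pair is a new one of this class, the difference in the gas phase serves as the estimate in the conductor-like model of toluene, to within 0.5 kcal/mol eight times out of ten; the ranking is kept in 60 of 61 ranked pairs; for a single reaction energy the median shift is 0.6 kcal/mol, two times the difference's 0.2 kcal/mol or more; the counts compare one setting with the other and give no verdict on the continuum model.

This pair: a change of 0.1 kcal/mol in the difference, within the 0.5 kcal/mol that covers eight pairs in ten; the ranking is the same both times: the 3,3,3-trifluoropropyl member lies lower in the gas phase and in the conductor-like model of toluene.

How often such an estimate holds was counted on some computed cases of the class; for further cases it may hold less often.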